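How high is the barrier of this step, and which number should I quote as "the barrier"?

Start with the groups in the drawing: `Fc1ccc(/[CH:4]=[S+:2]/[O-:3])cc1.CS[CH:8]=[CH2:5]>>CS[C@@H:8]1[C@@H:4](c2ccc(F)cc2)[S:2][O:3][CH2:5]1`. C4 carries a para-fluorophenyl ring and a hydrogen, and it is doubly bonded to S2. S2 bears a formal positive charge and carries O3, which bears a formal negative charge. On the alkene, C8 carries the methylthio group and C5 is the bare methylene end.

The step drawn here, read from left to right, is a 1,3-dipolar cycloaddition of a sulfine (a thiocarbonyl oxide) to an alkene.

C4-C8 forms and O3-C5 forms, which closes a five-membered ring of C4, S2, O3, C5 and C8. C4-S2 drops to a single bond and C8-C5 drops to a single bond. The path treated here is the exo one.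

What height could one guess from these structures? The forecaster reasoned that a sulfine was a weak dipole. It reasoned that a vinyl sulfide was only moderately activated. The barrier should therefore sit above those of strongly polarized pairs. The forecaster reasoned that two pi bonds were traded for two sigma bonds. It thought that the sulfine lost its charge separation. The step should release energy, and the weak sulfur-oxygen bond should temper that gain.

Now to the calculation. Barriers are counted from the separated molecules; unless something else is named they are given in electronic energy, in the gas phase, at ωB97M-V/def2-TZVP//B3LYP-D3(BJ)/def2-SVP. On that footing the calculation arrives at a barrier of 21.2 kcal/mol in electronic energy above the separated molecules at ωB97M-V/def2-TZVP//B3LYP-D3(BJ)/def2-SVP in the gas phase. The blind forecast of 12.0 kcal/mol for the barrier in electronic energy above the separated molecules at ωB97M-V/def2-TZVP//B3LYP-D3(BJ)/def2-SVP in the gas phase lies 9.2 kcal/mol under the calculated value.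

That is one figure among several for the same saddle point. The vibrational correction leads to a barrier of 22.7 kcal/mol in electronic energy with zero-point energy above the separated molecules at ωB97M-V/def2-TZVP//B3LYP-D3(BJ)/def2-SVP in the gas phase. Thermal terms then bring a barrier of 22.1 kcal/mol in enthalpy above the separated molecules at ωB97M-V/def2-TZVP//B3LYP-D3(BJ)/def2-SVP in the gas phase.

The free energy of activation is the enthalpy of activation minus the temperature times the entropy of activation.

The next figure is a barrier of 36.1 kcal/mol in free energy (harmonic, 1 atm) above the separated molecules at ωB97M-V/def2-TZVP//B3LYP-D3(BJ)/def2-SVP in the gas phase. Treating the low modes differently leaves a barrier of 36.8 kcal/mol in free energy (low modes after Grimme, 1 atm) above the separated molecules at ωB97M-V/def2-TZVP//B3LYP-D3(BJ)/def2-SVP in the gas phase. A change of standard state leads to a barrier of 34.2 kcal/mol in free energy (harmonic, 1 M) above the separated molecules at ωB97M-V/def2-TZVP//B3LYP-D3(BJ)/def2-SVP in the gas phase. Its counterpart with the Grimme treatment is a barrier of 34.9 kcal/mol in free energy (low modes after Grimme, 1 M) above the separated molecules at ωB97M-V/def2-TZVP//B3LYP-D3(BJ)/def2-SVP in the gas phase.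

All of these climbs start from the separated molecules. The two partners also meet in a complex, the minimum at the reactant end of the path. From there the saddle point stands at a barrier of 28.0 kcal/mol in electronic energy above the complex of the two partners at ωB97M-V/def2-TZVP//B3LYP-D3(BJ)/def2-SVP in the gas phase. The Grimme counterpart from the same zero is a barrier of 30.4 kcal/mol in free energy (low modes after Grimme, 1 M) above the complex of the two partners at ωB97M-V/def2-TZVP//B3LYP-D3(BJ)/def2-SVP in the gas phase.

Counted from the complex of the two partners the barrier in electronic energy at B3LYP-D3(BJ)/def2-SVP in the gas phase is 10.9 kcal/mol higher than counted from the separated molecules. One caution: in a basis of this size each partner borrows the other's basis functions once the two are close, which lowers the complex and the transition state by a few kcal/mol against the separated molecules (basis-set superposition).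

Last comes the product, `CS[C@H]1COS[C@@H]1c1ccc(F)cc1`. The path ends with a reaction energy in electronic energy between the minima at the two ends of the path at ωB97M-V/def2-TZVP//B3LYP-D3(BJ)/def2-SVP in the gas phase that comes to -25.5 kcal/mol. The geometry level has a reaction energy in electronic energy between the minima at the two ends of the path at B3LYP-D3(BJ)/def2-SVP in the gas phase that comes to -27.9 kcal/mol. The free molecules show a reaction energy in electronic energy between the separate, relaxed molecules of the two sides at ωB97M-V/def2-TZVP//B3LYP-D3(BJ)/def2-SVP in the gas phase that comes to -33.0 kcal/mol. The blind forecast of -26.0 kcal/mol for the reaction energy in electronic energy between the separate, relaxed molecules of the two sides at ωB97M-V/def2-TZVP//B3LYP-D3(BJ)/def2-SVP in the gas phase lies 7.0 kcal/mol over the calculated value.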